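The groups on the reacting atoms can be read straight off the drawing: `[CH:2]#[N+:1][S-:9].CC/[CH:3]=[CH:4]/C=O>>CC[C@@H:3]1[CH:2]=[N:1][S:9][C@H:4]1C=O`. C3 carries an ethyl group and one hydrogen, C4 carries an aldehyde group and one hydrogen, and a double bond joins the two. The aldehyde carbon stands next to C4 and the methylene carbon of the ethyl group next to C3; neither is a reacting atom. C2 carries one hydrogen and a triple bond to N1. N1 bears the formal positive charge, and S9, bonded to N1, bears the formal negative charge. C2 and S9 are the two ends of a chain of three atoms, with N1 between them.

On the right of the arrow C2 is bonded to C3 and S9 to C4, and these are the two new bonds. C3-C4 drops to a single bond. C2-N1 is triple on the left and double on the right. The drawn product holds a five-membered ring. Its ring runs C2, N1, S9, C4, C3 and back to C2. The ethyl group and the aldehyde group stay on it as substituents. The drawing gives connectivity, charges and stereochemistry alone.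

The step drawn here, read from left to right, is a 1,3-dipolar cycloaddition of a nitrile sulfide to an alkene.

Any energy from here on comes from the calculation: energies are given in electronic energy at B3LYP-D3(BJ)/def2-SVP in the gas phase, unless something else is named, and a barrier is counted from the complex of the two partners. Likewise, the bond orders are of Wiberg's kind, in the IAO basis.

How far apart do C2 and C3 stand, and S9 and C4? In the calculation, 2% into the stretch of the path in which the bonds change, the electronic energy at B3LYP-D3(BJ)/def2-SVP in the gas phase stands at 4.7 kcal/mol above the complex of the two partners; C2-C3 is 2.61 Å long (bond order 0.07), S9-C4 is 3.06 Å long (0.05).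

Where does the transition state lie? The transition state lies at 25% of the stretch of the path in which the bonds change.

Is that position early or late, going by the bond changes? Judged by how far the bond changes have come, the transition state is early.

How high is the top of the climb? The calculation finds a barrier in electronic energy above the complex of the two partners at B3LYP-D3(BJ)/def2-SVP in the gas phase that comes to 7.7 kcal/mol. Beside it stands a barrier in electronic energy above the complex of the two partners at ωB97M-V/def2-TZVP//B3LYP-D3(BJ)/def2-SVP in the gas phase that comes to 11.6 kcal/mol. Along the path the bonds change in one stage.

And what of C2-C3 and S9-C4 beyond the transition state? 76% into the stretch of the path in which the bonds change, the electronic energy at B3LYP-D3(BJ)/def2-SVP in the gas phase stands at 16.9 kcal/mol below the complex of the two partners; C2-C3 is 1.55 Å long (bond order 0.93), S9-C4 is 2.41 Å long (0.66). Be careful: at 76% of that stretch the path is not yet at its end: the energy there lies 20.0 kcal/mol above the minimum at the product end of the path. Computed for the step is a -36.9 kcal/mol reaction energy in electronic energy between the minima at the two ends of the path at B3LYP-D3(BJ)/def2-SVP in the gas phase. This step's reaction energy is better taken from ωB97M-V/def2-TZVP, which on the same geometries gives -45.7 kcal/mol.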